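`O=[S@:9]1[CH2:4][CH:1]=[CH:6][C@H:2](c2cccc(Cl)c2)[O:7]1`

The bonds to break are C4-S9 and C2-O7, and the double bonds to make are O7-S9, C4-C1 and C6-C2, in the reaction `O=[S@:9]1[CH2:4][CH:1]=[CH:6][C@H:2](c2cccc(Cl)c2)[O:7]1>>O=[S:9]=[O:7].Clc1cccc(/[CH:2]=[CH:6]/[CH:1]=[CH2:4])c1`. As drawn, from left to right, this step is a retro-hetero-Diels-Alder loss of sulfur dioxide from a sultine to a diene. The reactant is a six-membered ring that runs S9, C4, C1, C6, C2, O7 and back to S9. S9 is a sulfur atom that bears one oxygen outside the ring and is bonded in the ring to the methylene carbon C4 and to the ring oxygen O7. C1 and C6 each carry one hydrogen and share the one carbon-carbon double bond of the ring. C2 is bonded to C6 and O7 and carries one hydrogen and a meta-chlorophenyl group. S9 and C2 are both drawn as stereocentres. Loss of C4-S9 and C2-O7 opens the ring at two places and gives two separate molecules, while C1-C6 drops to a single bond. S9 now bears two doubly bonded oxygens in sulfur dioxide. The new diene ends in a methylene group at C4, and at its other end C2 bears the aryl group, with the C6-C2 double bond drawn trans. The two barriers are taken from the reactant at its lowest located minimum; one level serves throughout, B3LYP-D3(BJ)/def2-SVP, for geometries and harmonic frequencies too; free energies are for an ideal gas at 1 atm, 298.15 K; in this class one molecule passes through the saddle point. From electronic to Gibbs free energy a barrier adds three changes: zero-point energy, thermal enthalpy, and entropy times minus the temperature. In free energy the barrier of this step reads 14.0 kcal/mol, in electronic energy 15.8 kcal/mol: they differ by the correction, -1.8 kcal/mol. Taken alone the entropy term amounts to -0.5 kcal/mol; with one molecule, translation is kept and rotation nearly so, and what changes is vibration. Counted over 324 of the class's steps, the correction has a median of -1.9 kcal/mol; the middle four fifths reach from -2.3 kcal/mol to -1.2 kcal/mol; the step told here lies inside that range. An estimate for a further step of the class: its electronic barrier with 1.9 kcal/mol taken off, give or take 0.7 kcal/mol; at least four counted steps in five bear that out. The rule's answer for this step is 13.9 kcal/mol, the calculated barrier 14.0 kcal/mol; they part by 0.1 kcal/mol: inside the margin.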